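`COc1ccccc1[C:9]1=[C:7](C)[CH2:4][S@:8](=O)[O:3][CH2:2]1>>COc1ccccc1[C:9]([C:7](C)=[CH2:4])=[CH2:2].O=[S:8]=[O:3]`

`C[C:7]1=[C:9](c2ccc(C(F)(F)F)cc2)[CH2:2][O:3][S@@:8](=O)[CH2:4]1>>C[C:7]([C:9](c1ccc(C(F)(F)F)cc1)=[CH2:2])=[CH2:4].O=[S:8]=[O:3]`

One class holds both reactions shown: taken from left to right as drawn, either one is a retro-hetero-Diels-Alder loss of sulfur dioxide from a sultine to a diene.

In both reactions the left-hand side is one molecule, a six-membered ring of C2, O3, S8, C4, C7 and C9, with a double bond between C7 and C9, a methyl group on C7 and a further oxygen on S8. The right-hand side is two molecules: a diene running C2, C9, C7, C4, and sulfur dioxide, which holds S8 and O3. The bonds C4-S8 and C2-O3 are gone on the right-hand side, and the ring is gone with them. No bond on the right-hand side joins atoms that stand unbonded on the left-hand side. C4-C7 rises to a double bond, C9-C2 rises to a double bond and O3-S8 rises to a double bond; C7-C9 drops to a single bond.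

The two reactions differ in the aryl group on C9. The 2-methoxyphenyl member has a benzene ring with a methoxy group on the carbon adjacent to the one bonded to C9; the 4-(trifluoromethyl)phenyl member has a benzene ring with a trifluoromethyl group on the carbon opposite that one. On both sides the aryl group sits directly on C9, an atom whose bonds change. On the left-hand side C9 is the ring atom next to C2, one end of the broken C2-O3 bond; on the right-hand side it is an inner carbon of the diene, bonded to C2 and C7. The methoxy and trifluoromethyl groups themselves stand on the aryl ring, away from every atom whose bonds change.

One definition serves both members: right-hand side less left-hand side, taken between the separate, relaxed molecules of the two sides; the four reaction energies are electronic energies, computed at B3LYP-D3(BJ)/def2-SVP; reaction energies are ranked with their signs, the more negative being the lower, and not ranked at 1.0 kcal/mol or less apart; the structures of reactants and products were optimised once, in the gas phase, and both media use them.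

The reaction energies in the gas phase are 18.4 kcal/mol (the 2-methoxyphenyl member) and 16.6 kcal/mol (the 4-(trifluoromethyl)phenyl member); the 4-(trifluoromethyl)phenyl member's reaction energy is the lower of the two, by 1.8 kcal/mol.

In a conductor-like polarizable continuum model of toluene, 18.5 kcal/mol is computed as the reaction energy of the 2-methoxyphenyl member, 17.1 kcal/mol as that of the 4-(trifluoromethyl)phenyl member: the 4-(trifluoromethyl)phenyl member is lower in reaction energy by 1.4 kcal/mol.

The 4-(trifluoromethyl)phenyl member's reaction energy less the 2-methoxyphenyl member's equals the energy of an exchange on paper, in which the 4-(trifluoromethyl)phenyl member's reaction runs forwards and the 2-methoxyphenyl member's backwards.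

Putting the conductor-like model of toluene in place of the gas phase shifts the 2-methoxyphenyl member's reaction energy by +0.1 kcal/mol and the 4-(trifluoromethyl)phenyl member's by +0.5 kcal/mol: the difference goes from -1.8 kcal/mol to -1.4 kcal/mol, a change of 0.4 kcal/mol.

For this class the count runs over 306 pairs, which draw on 266 reactions: the median sizes are 0.4 kcal/mol for the shift of a reaction energy and 0.2 kcal/mol for the change of a difference; in eight pairs out of ten the change stays at 0.4 kcal/mol or less; a lower member can be named in the gas phase in 159 pairs: in the conductor-like model of toluene the same member is lower in 148, the other in none, and the call is too close in 11; the pairs counted for the class include this pair.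

In the case of one more pair from this class, the difference in the gas phase serves as the estimate in the conductor-like model of toluene, to within 0.4 kcal/mol eight times out of ten; the ranking is kept in 148 of 159 ranked pairs; a difference changes by 0.2 kcal/mol in the median, a reaction energy on its own shifts by 0.4 kcal/mol: at least twice as much; whether the continuum model is right in itself, these counts do not say.

For this pair the rule is off by 0.4 kcal/mol, a miss within the 0.4 kcal/mol that covers eight pairs in ten; and the 4-(trifluoromethyl)phenyl member keeps the lower reaction energy from the gas phase to the conductor-like model of toluene.

How often such an estimate holds was counted on some computed cases of the class; for further cases it may hold less often.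

Oxidised sulfur needs a larger basis than def2-SVP. On the same geometries the more reliable ωB97M-V/def2-TZVP gives gas-phase reaction energies of +11.7 kcal/mol for the 2-methoxyphenyl member and +10.2 kcal/mol for the 4-(trifluoromethyl)phenyl member.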